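`COC[C:1]1([N+:7](=[O:6])[O-:2])CCCCC[CH2:4]1>>COC[C:1]1=[CH:4]CCCCC1.[N:7](=[O:6])[OH:2]`

`O=C[C:1]1([N+:7](=[O:6])[O-:2])CCCCC[CH2:4]1>>O=C[C:1]1=[CH:4]CCCCC1.[N:7](=[O:6])[OH:2]`

As drawn, from left to right, either reaction is a five-centre loss of nitrous acid from a nitroalkane.

One group is all that separates the two starting materials: the methoxymethyl member has a methoxymethyl group on C1, and the formyl member has a formyl group on the same carbon. Everything else in the two drawings is the same. Each starting material is built on a seven-membered carbon ring with no double bond in it. Two substituents share the ring carbon C1: the changed group and a nitro group, attached through its nitrogen N7, which carries the oxygens O2 and O6. The neighbouring ring carbon, C4, is a methylene, and H4 is one of its two hydrogens. In both members the same atoms react. The H4-O2 bond forms, the H4-C4 bond breaks, the C1-N7 bond breaks, and C4-C1 rises to a double bond. The changed group is bonded directly to C1, a reacting atom, and none of its own bonds is drawn as changing. The methoxymethyl group is joined to C1 through its methylene carbon, the formyl group through its carbonyl carbon. Each member gives two products: nitrous acid, made up of N7, O2, O6 and H4, and a seven-membered ring alkene with its double bond between C1 and C4 and the changed group still on C1.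

The two barriers have the same kind of zero: the reactant at its lowest located minimum; each structure is the one optimised in the gas phase, with the solvent model added by a single-point calculation; no lower barrier is named where the two lie within 1.0 kcal/mol; the numbers compared are electronic energies at B3LYP-D3(BJ)/def2-SVP.

For the methoxymethyl member the barrier in the gas phase is 44.4 kcal/mol, for the formyl member it is 38.7 kcal/mol; the formyl member's is the lower by 5.7 kcal/mol.

In a conductor-like polarizable continuum model of toluene one finds a barrier of 44.2 kcal/mol for the methoxymethyl member and of 38.4 kcal/mol for the formyl member, a gap of 5.8 kcal/mol with the formyl member as the lower.

The barriers move by -0.2 kcal/mol for the methoxymethyl member and by -0.3 kcal/mol for the formyl member between the gas phase and the conductor-like model of toluene; the gap between the two, counted as the formyl member's barrier less the methoxymethyl member's, changes from -5.7 kcal/mol to -5.8 kcal/mol, by 0.1 kcal/mol.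

Taking the counted pairs of the class together, 88 pairs of 93 reactions, a gap moves by 0.2 kcal/mol in the median where a barrier moves by 0.2 kcal/mol (sizes alone), and by 0.5 kcal/mol or less in eight pairs of ten; of the 46 pairs whose gap is called in the gas phase, the order in the conductor-like model of toluene is the same in 43, the reverse in none and too close to call in 3; this pair is among those counted.

When a further pair of the class is taken up, what the gap is in the gas phase serves as the estimate in the conductor-like model of toluene, and eight of ten stay within 0.5 kcal/mol of that; the barriers themselves move no further in this class: 0.2 kcal/mol in the median against 0.2 kcal/mol; what is counted is what the change of medium does to a pair's gap, not the error of the continuum model.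

The gap of this pair moves by 0.1 kcal/mol, which lies within the 0.5 kcal/mol that covers eight cases of ten; the pair's order holds: the formyl member has the lower barrier in the gas phase and in the conductor-like model of toluene.

How often such an estimate holds was counted on some computed cases of the class; for further cases it may hold less often.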